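`CC(=O)[N-:7][N+:1](C)=[CH2:8].O=[N+]([O-])[CH:5]=[CH2:2]`

Two new sigma bonds have to be made in this cycloaddition: C8-C5 forms, and N7-C2 forms. Nothing breaks outright: C8-N1 drops to a single bond, and C5-C2 drops to a single bond. All four members of the series undergo this same change, written here for the nitro member: `CC(=O)[N-:7][N+:1](C)=[CH2:8].O=[N+]([O-])[CH:5]=[CH2:2]>>CC(=O)[N:7]1[N:1](C)[CH2:8][C@H:5]([N+](=O)[O-])[CH2:2]1`.

The common reactant is `[CH2:8]=[N+:1](C)[N-:7]C(C)=O`. It has a formal positive charge on N1 and a formal negative charge on N7, with a methyl group on N1 and an acetyl group on N7. C8, N1 and N7 make up a chain, and its two ends, C8 and N7, are the atoms that take up the new bonds. The other reactant brings C5 and C2, joined by a double bond.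

The drawn product, here `CC(=O)[N:7]1[CH2:2][C@@H:5]([N+](=O)[O-])[CH2:8][N:1]1C`, is a saturated ring of five atoms with two neighbouring nitrogens. Reading round the ring from N7, the atoms are N1, C8, C5 and C2, and then N7 again. Both formal charges on N1 and N7 are gone, the acetyl group stays on N7 and the methyl group stays on N1. C5 stands between the two methylene carbons C8 and C2, and it becomes a stereocentre.

What varies is the group on C5. The four alkenes are `[CH2:2]=[CH:5][N+](=O)[O-]` with the nitro group, `[CH2:2]=[CH:5]C=O` with the formyl group, `[CH2:2]=[CH:5]C` with the methyl group and `[CH2:2]=[CH:5]C#N` with the cyano group. In each of them C2 is an unsubstituted methylene end, and the group stands on the carbon that takes up the bond to C8. As drawn, the members fall into two sets. In the nitro, formyl and cyano members, the atom attached to C5 carries a multiple bond: nitrogen to oxygen, carbon to oxygen and carbon to nitrogen. In the methyl member, that atom is a saturated carbon.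

Three questions stand open. How high is the barrier in each member? How far have the two new bonds come at the transition state? And which other quantity changes from member to member along with the barrier?

For the heights, energies are given in electronic energy at ωB97M-V/def2-TZVP//B3LYP-D3(BJ)/def2-SVP in the gas phase, unless something else is named, and a barrier is counted from the separated molecules. In rising order of the barrier in electronic energy above the separated molecules at ωB97M-V/def2-TZVP//B3LYP-D3(BJ)/def2-SVP in the gas phase: the nitro member, 2.6 kcal/mol; the formyl member, 4.3 kcal/mol; the cyano member, 5.9 kcal/mol; the methyl member, 14.0 kcal/mol. Between the members lies a range of 11.4 kcal/mol between the lowest and the highest value of the barrier in electronic energy above the separated molecules at ωB97M-V/def2-TZVP//B3LYP-D3(BJ)/def2-SVP in the gas phase in the series. Beside it stands a range of 11.6 kcal/mol between the lowest and the highest value of the barrier in electronic energy above the separated molecules at B3LYP-D3(BJ)/def2-SVP in the gas phase in the series.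

The reaction as a whole is the next quantity to look at, with a ring of the same kind closing in every member. In rising order of the reaction energy in electronic energy between the separate, relaxed molecules of the two sides at ωB97M-V/def2-TZVP//B3LYP-D3(BJ)/def2-SVP in the gas phase: the nitro member, -49.1 kcal/mol, and the methyl member, -49.0 kcal/mol, and the cyano member, -48.4 kcal/mol, about the same; the formyl member, -46.8 kcal/mol.

Attention then turns to the transition state itself. How far has the change gone there? By bond order is meant the Wiberg bond order in the IAO basis, at B3LYP-D3(BJ)/def2-SVP. On that measure, the transition state is early in all four members. For the bond that reaches the carbon bearing the group, in rising order of the share of its change in bond order that C8-C5 has made at the transition state: the formyl member, 17%, and the nitro member, 19%, about the same; the cyano member, 26%; the methyl member, 35%. At the other end of the alkene, in rising order of the share of its change in bond order that N7-C2 has made at the transition state: the methyl member, 28%; the formyl member, 34%, and the nitro member, 35%, and the cyano member, 36%, about the same.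

How evenly do the two bonds change? In rising order of the synchronicity at the transition state: the formyl member, 0.67, and the nitro member, 0.70, about the same; the cyano member, 0.83; the methyl member, 0.90.

Distances come next, beginning at the methylene end of the alkene. In rising order of the length of N7-C2 at the transition state: the formyl member, 2.06 Å, and the nitro member, 2.06 Å, and the cyano member, 2.09 Å, about the same; the methyl member, 2.28 Å. The remaining distance joins C8 to the carbon bearing the group. In rising order of the length of C8-C5 at the transition state: the methyl member, 2.23 Å; the cyano member, 2.39 Å; the nitro member, 2.46 Å; the formyl member, 2.53 Å.

Does the C8-C5 distance at the transition state go along with the barrier?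

Among the four members, in five of the six pairs that differ in both, the lower barrier in electronic energy above the separated molecules at ωB97M-V/def2-TZVP//B3LYP-D3(BJ)/def2-SVP in the gas phase goes with the longer C8-C5 distance at the transition state, in the other one with the shorter.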